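Two small unsaturated molecules meet here: an alkene whose double bond joins a methylene end to a carbon with two methyl groups, and an imine whose carbon also bears two methyl groups. The whole step is `C[C:8](C)=[CH2:3].C[C:5](C)=[NH:4]>>C[C:5]1(C)[NH:4][C:8](C)(C)[CH2:3]1`. The product as drawn is a saturated ring of three carbons and one nitrogen. Two bonds form, C5-C3 and N4-C8.

In the naming used from here on, partner A is `[CH2:3]=[C:8](C)C`, which bears C3 and C8, and partner B is `C[C:5](C)=[NH:4]`, which bears N4 and C5. In the computed path, where the path begins, the two partners lie side by side in one complex.

The IAO charges on the labelled atoms, at B3LYP-D3(BJ)/def2-SVP, in e, each at the reactant end of the path, at the transition state and at the product end: C3 -0.33, -0.49, -0.27; C8 0.05, 0.26, 0.16; N4 -0.45, -0.64, -0.44; C5 0.21, 0.31, 0.16.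

N4 is the imine nitrogen, which keeps its one hydrogen on both sides of the drawing, and among the labelled atoms N4 has become more negative by 0.19 e on the way to the transition state, more than any other.

C8 is the alkene carbon with the two methyl groups, the atom that ends up bonded to the nitrogen, and on the way to the transition state C8 has become more positive by 0.21 e: the largest such shift among the labelled atoms.

For the alkene counted with all its methyl groups, the calculation finds that partner A as a whole bears a net charge of +0.10 e at the transition state: it has given up that much negative charge to the other partner.

Bond by bond, the Wiberg order (IAO basis, at B3LYP-D3(BJ)/def2-SVP) at the reactant end of the path, the transition state, the product end: C5-C3 0.00, 0.35, 0.97; N4-C8 0.00, 0.30, 0.97; C8-C3 1.91, 1.20, 0.97; C5-N4 1.92, 1.25, 0.97.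

C5-C3 is the new carbon-carbon bond, from the imine carbon to the methylene end. C5-C3 makes up 56% of the stretching of the two forming bonds in the transition state's imaginary mode (1225i cm-1): the largest share.

The Wiberg orders of an atom's own changing bonds, summed at the reactant end of the path, then at the transition state, then at the product end: N4 (N4-C8 and C5-N4): 1.92, 1.55, 1.94, with its lowest value at the transition state; C8 (N4-C8 and C8-C3): 1.91, 1.50, 1.94, with its lowest value at the transition state.

At the saddle point, where the reacting atoms C3, C8, N4 and C5 make a ring of four, the computed climb comes out as a barrier of 62.1 kcal/mol in electronic energy above the separated molecules at ωB97M-V/def2-TZVP//B3LYP-D3(BJ)/def2-SVP in the gas phase.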